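`C[S@@+:2]([CH2-:9])[CH:7](C)[CH3:4]`

The bonds to make and break here are H4-C9, H4-C4 and C7-S2, and you read them off `C[S@@+:2]([CH2-:9])[CH:7](C)[CH3:4]>>C[S:2][CH3:9].C[CH:7]=[CH2:4]`. The step drawn here, read from left to right, is an alpha',beta elimination of a free sulfonium ylide over five centres, the ylide carbon taking the beta hydrogen, giving an alkene and a sulfide. What is the starting molecule? It is `[CH2-:9][S@+:2](C)[CH:7](C)[CH3:4]`, with a positive charge drawn on S2 and a negative charge on C9. Three carbons sit on S2: a methyl group, the methylene carbon C9, and C7. C7 is the middle carbon of an isopropyl group: it carries one hydrogen, a methyl group and C4, and C4 is a methyl carbon with H4 among its hydrogens. Which atom takes H4? C9 takes it from C4, and S2 parts from C7. What is new in the products? C9 is a methyl carbon on neutral sulfur in dimethyl sulfide, `CSC`, and C4-C7 rises to a double bond in propene, `C=CC`. The geometries come from B3LYP-D3(BJ)/def2-SVP; the barriers, electronic energies in the gas phase, count from the reactant at its lowest located minimum. +10.0 kcal/mol: by so much this step's barrier moves from B3LYP-D3(BJ)/def2-SVP, 12.0 kcal/mol, to ωB97M-V/def2-TZVP, 22.0 kcal/mol. The median move among 62 steps of its class computed alike is +9.0 kcal/mol; eight of ten moves range from +7.3 kcal/mol to +10.2 kcal/mol: this step lies inside that span. For a next step computed alike expect the barrier at ωB97M-V/def2-TZVP within 1.7 kcal/mol of its barrier at B3LYP-D3(BJ)/def2-SVP plus the class's median: it held in eight of ten or more of these steps. Left as they are, this step's two barriers are 10.0 kcal/mol apart; the sum with the median is 21.0 kcal/mol, 1.0 kcal/mol the distance left: within the allowance. This step belongs to the 62 steps counted.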